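`COC(OC)[C@H:3]1[O:9][O:4][O:8][CH2:5]1`

Beside the reacting atoms sits one substituent: C3 carries a hydrogen and a carbon bearing two methoxy groups, while C5 is a methylene end with two hydrogens. The step as drawn is `COC(OC)[C@H:3]1[O:9][O:4][O:8][CH2:5]1>>[O+:8]([O-:4])=[CH2:5].COC(OC)[CH:3]=[O:9]`. As drawn, from left to right, this step is a cycloreversion of a primary ozonide to a carbonyl oxide and a carbonyl compound.

The reactant is a ring of five atoms, with O9, O4 and O8 forming a chain of oxygens between C3 and C5, and with C3 and C5 also bonded directly to each other. Two bonds break: C5-C3 and O4-O9. C5-O8 rises to a double bond, which gives the carbonyl oxide, a chain of C5, O8 and O4 with a formal positive charge on O8 and a formal negative charge on O4. O9-C3 rises to a double bond, which makes C3 the carbon of an aldehyde group, with O9 as its oxygen. C3 is drawn as a stereocentre in the reactant and has no such mark in the aldehyde. The carbonyl oxide has one carbon, C5; the aldehyde holds C3 and both methoxy groups.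

The geometries are those optimised in the gas phase, and a solvent model enters by single-point energies on them; a barrier is counted from the reactant at its lowest located minimum; the barriers told here are electronic energies, all at B3LYP-D3(BJ)/def2-SVP. This step has a barrier of 17.1 kcal/mol in the gas phase and one of 14.2 kcal/mol in a conductor-like polarizable continuum model of acetonitrile: a change of -2.9 kcal/mol. Taking the 32 counted steps of the class together, the shift of the barrier has -3.1 kcal/mol as its median and -3.6 kcal/mol to -2.4 kcal/mol as the span of eight in ten; this step belongs to those counted and lies within that span. Turning to a further step of this class, to get the barrier in the conductor-like model of acetonitrile, take 3.1 kcal/mol off the one in the gas phase; the margin on that is 0.7 kcal/mol (so far does the span reach from its median); the margin takes up the spread of the shift: how near a continuum model comes to a real solvent is another matter. On the present step 17.1 kcal/mol less 3.1 kcal/mol comes out at 14.0 kcal/mol; computed in the conductor-like model of acetonitrile, the barrier is 14.2 kcal/mol, and that leaves 0.2 kcal/mol, inside the margin; with nothing taken off the gap would be 2.9 kcal/mol.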